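Let us begin at the reactant end of the path, before any bond has started to change, with the reaction as drawn in front of you: `C[C@@:6]1(c2cc(F)cc(F)c2)[CH2:7][C:9](=O)[O:5]1>>C[C:6](c1cc(F)cc(F)c1)=[CH2:7].O=[C:9]=[O:5]`. As drawn, from left to right, this step is a loss of carbon dioxide from a beta-lactone ([2+2] cycloreversion to an alkene).

What do you have on the left? One molecule, `C[C@@:6]1(c2cc(F)cc(F)c2)[CH2:7][C:9](=O)[O:5]1`, and it holds a four-membered ring. Walk round that ring with me. C6 is joined to C7, C7 to C9, C9 to O5, and O5 back to C6, so three carbons and one oxygen make up the ring.

What sits on these atoms? C6 is a quaternary carbon: beside its two ring bonds it carries a methyl group and a difluorophenyl group, and as drawn it is a stereocentre. Each fluorine of that phenyl ring stands meta to the ring carbon attached to C6. C7 is a methylene group, with two hydrogens beside its two ring bonds. C9 is the carbonyl carbon of the ester group: it carries an oxygen outside the ring by a double bond, and O5 is the single-bonded oxygen of the same ester group.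

And on the right? Two molecules: the alkene `[CH2:7]=[C:6](C)c1cc(F)cc(F)c1` and carbon dioxide, `O=[C:9]=[O:5]`. Which atoms go where? C6 and C7 stay in the alkene, with the methyl group and the difluorophenyl group still on C6. C9 and O5 leave as carbon dioxide, along with the carbonyl oxygen.

Which bonds have to change? Two bonds break, and both are ring bonds: C7-C9 breaks and C6-O5 breaks. The other two ring bonds stay in place and change their order. C7-C6 rises to a double bond, and that is the alkene. O5-C9 rises to a double bond, and C9 then carries two double bonds, the one to O5 and the one to the carbonyl oxygen. The stereocentre at C6 is gone in the alkene. So all four bonds of the ring change in this step.

Where along the path, between these two ends, does the saddle point stand?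

At B3LYP-D3(BJ)/def2-SVP in the gas phase: electronic energies, counted from the minimum at the reactant end of the path; a bond's progress is the share made of its change in Wiberg bond order between the path's two ends. 32.5 kcal/mol up to the saddle point, -14.1 kcal/mol from end to end of the path. At the saddle point C7-C9 measures 1.71 Å (bond order 0.65) and C6-O5 measures 2.26 Å (bond order 0.15). On the mean the two breaking bonds have come 58% of their way at the saddle point; the 142 steps of its class computed alike show a median of 59%, eight of ten between 57% and 60%: this step lies at the lower edge of that span. Halved at the median of their reaction energies, -14.7 kcal/mol, these steps show a median of 59% at the saddle points of the more downhill half and of 59% in the other half: in this class the two halves do not part clearly; this step is of the less downhill half. The 87 classes computed alike, cut in three by their median reaction energies: in the most downhill third (-107.9 kcal/mol to -31.5 kcal/mol) the classes' saddle points lie at a median of 27%, in the middle third at 39%, in the third at the uphill end (-9.5 kcal/mol to +39.7 kcal/mol) at 51%; this step's class, at -14.7 kcal/mol, is of the middle third; for related steps textbooks know this direction, the more downhill the earlier the saddle point, as the Hammond postulate. In 0 of every 100 steps of this step's class the bond that stands in C7-C9's place is further along at the saddle point than the one in C6-O5's, in 98 the other way round; in 2 the two are level or no call can be made; in this step C6-O5 is the further along.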